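Student: For the step `CC[S-:1].C[S:9][S:5]c1cccc(C#N)c1>>CC[S:1][S:5]c1cccc(C#N)c1.C[S-:9]`, which partner supplies the electrons, how far have the bonds come at the saddle point, and how high is the barrier?

Tutor: Let us begin with the frontier orbitals of the two molecules on the left. Partner A is `CC[S-:1]`, which bears S1, and partner B is `C[S:9][S:5]c1cccc(C#N)c1`, which bears S5 and S9. Partner A has the HOMO of partner A at -5.0 eV at B3LYP-D3(BJ)/ma-def2-SVP (with p functions on hydrogen) and the LUMO of partner A at 0.6 eV at B3LYP-D3(BJ)/ma-def2-SVP (with p functions on hydrogen). Partner B has the HOMO of partner B at -6.7 eV at B3LYP-D3(BJ)/ma-def2-SVP (with p functions on hydrogen) and the LUMO of partner B at -2.0 eV at B3LYP-D3(BJ)/ma-def2-SVP (with p functions on hydrogen). Which filled orbital lies nearer to an empty orbital on the other partner? Across the pair, the gap from the HOMO of partner B to the LUMO of partner A at B3LYP-D3(BJ)/ma-def2-SVP (with p functions on hydrogen), 7.3 eV, is larger than the gap from the HOMO of partner A to the LUMO of partner B at B3LYP-D3(BJ)/ma-def2-SVP (with p functions on hydrogen), 3.0 eV.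

Now read the structures. S1 is the thiolate sulfur, attached to an ethyl group. In the other molecule, S9 carries a methyl group and S5 carries a benzene ring, with a cyano group meta to the sulfur. On the right, S1 is bonded to S5 and S9 stands alone as a thiolate, so S1-S5 forms and S5-S9 breaks. The step drawn here, read from left to right, is a thiol-disulfide exchange, in which a thiolate attacks one sulfur of a disulfide and the other sulfur leaves as a thiolate. This calculation treats one thiolate anion and one disulfide in a continuum model of the solvent, with no explicit solvent molecule and with no thiol or added base.

Which way does the electron density move on the path? Here, by bond order is meant the Wiberg bond order in the IAO basis, by charge the IAO charge, at B3LYP-D3(BJ)/ma-def2-SVP (with p functions on hydrogen). In the calculation, partner A has given up 0.56 e of charge at the transition state, and partner B has taken up 0.56 e of charge at the transition state. The attacking atom shows a charge of -0.79 e on S1 at the reactant end of the path, and then a charge of -0.42 e on S1 at the transition state. The leaving atom shows a charge of -0.09 e on S9 at the reactant end of the path, and then a charge of -0.41 e on S9 at the transition state.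

How do the two bonds look along the way? The bond to be broken starts with S5-S9 measuring 2.17 Å at the reactant end of the path, and the new bond finishes with S1-S5 measuring 2.16 Å at the product end of the path. Between these ends, the optimised structure has lengths of 2.50 Å for S1-S5 and 2.51 Å for S5-S9 at the transition state, along with an angle S1-S5-S9 of 178° at the transition state. Which of the two bonds has come further? The saddle point carries an S1-S5 bond order of 0.48 at the transition state and an S5-S9 bond order of 0.46. At the transition state, S5-S9 and S1-S5 are about equally far along. Where between the two ends does this structure lie? The saddle point is central, and on average the two forming and breaking bonds stand at 51% of their change in bond order at the transition state. What motion carries the atoms across it? The structure has a single imaginary frequency of 93i cm-1, and of the stretching of the two forming and breaking bonds in the imaginary mode, S1-S5 makes up 49%.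

Now for the energies. Note first that what follows is free energy (harmonic, 1 atm) at M06-2X/def2-TZVP on geometries from B3LYP-D3(BJ)/ma-def2-SVP (with p functions on hydrogen) in a conductor-like polarizable continuum model of water, with each barrier counted from the separated molecules, wherever nothing else is named; the geometries were optimised in that medium too. What does it cost to bend each partner into shape? Here, the electronic distortion energy of partner A at B3LYP-D3(BJ)/ma-def2-SVP (with p functions on hydrogen) in a conductor-like polarizable continuum model of water, 0.3 kcal/mol, is smaller than that of partner B, 15.6 kcal/mol. Against this cost stands an electronic interaction energy of -19.9 kcal/mol between the two distorted partners at the transition state at B3LYP-D3(BJ)/ma-def2-SVP (with p functions on hydrogen) in a conductor-like polarizable continuum model of water.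

How high is the step, then? The calculation gives a barrier of 15.6 kcal/mol above the separated molecules, in free energy (harmonic, 1 atm) at M06-2X/def2-TZVP//B3LYP-D3(BJ)/ma-def2-SVP (with p functions on hydrogen) in a conductor-like polarizable continuum model of water. And where does it end? The step closes with a 0.7 kcal/mol reaction energy between the separate, relaxed molecules of the two sides, in free energy (harmonic, 1 atm) at M06-2X/def2-TZVP//B3LYP-D3(BJ)/ma-def2-SVP (with p functions on hydrogen) in a conductor-like polarizable continuum model of water.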